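`CC(Cl)=[C:9]=[O:1].C[C:5](F)=[C:4]=O`

How high is the barrier when these two ketenes combine, and what can be allowed for on a next step of the same kind?

Chlorine and a methyl group sit on the carbon next to C9 in `CC(Cl)=[C:9]=[O:1]`, where C9 is the central ketene carbon and carries O1. Fluorine and a methyl group sit directly on C5 in `C[C:5](F)=[C:4]=O`, the ketene whose central carbon is C4. The whole reaction as drawn is `CC(Cl)=[C:9]=[O:1].C[C:5](F)=[C:4]=O>>C/C(Cl)=[C:9]1/[O:1][C:4](=O)[C@:5]1(C)F`. The step drawn here, read from left to right, is a [2+2] cycloaddition of two ketenes to a 4-alkylidene beta-lactone (the diketene type).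

Two bonds form, each between the two molecules. C5-C9 forms between the fluorine-bearing carbon of one ketene and the central carbon of the other. C4-O1 forms between the central carbon of the fluoro ketene and the oxygen of the chloro ketene. No bond breaks. C5-C4 drops to a single bond, and C9-O1 drops to a single bond. The carbon that bears chlorine takes no new bond and stays doubly bonded to C9, and its methyl group and chlorine stay in place. The oxygen on C4 takes no new bond either and stays doubly bonded to C4.

New in `C/C(Cl)=[C:9]1/[O:1][C:4](=O)[C@:5]1(C)F` is a four-membered ring of three carbons and one oxygen, closed by C5-C9 and C4-O1. C9 now bears O1 and C5 by single bonds beside its exocyclic double bond. C4 is now a lactone carbonyl carbon, joined to O1 and C5. C5 now has four single bonds, to fluorine, methyl, C4 and C9, and is drawn as a stereocentre.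

On geometries from B3LYP-D3(BJ)/def2-SVP throughout: electronic energies in the gas phase, with barriers from the separated molecules. The barrier of this step: 15.9 kcal/mol at B3LYP/def2-SVP; 9.9 kcal/mol at B3LYP-D3(BJ)/def2-SVP; the move, -6.0 kcal/mol. The 266 steps of its class computed alike show -6.1 kcal/mol in the median for that change, eight of ten between -7.6 kcal/mol and -4.8 kcal/mol: this step lies inside that span. What to allow for on a next step of this class computed alike: 1.5 kcal/mol around the barrier at B3LYP/def2-SVP with the class's median added, as in eight of ten or more of these steps. Held against this step: the sum, 9.8 kcal/mol, lies 0.1 kcal/mol from the barrier at B3LYP-D3(BJ)/def2-SVP, 9.9 kcal/mol: inside the allowance.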